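How high is the barrier when ethyl azide meets this furyl alkyne, and which of its several numbers do I quote?

Take the reaction as drawn: `CC[N:8]=[N+:7]=[N-:9].C[C:3]#[C:6]c1ccoc1>>CC[n:8]1[n:7][n:9][c:3](C)[c:6]1-c1ccoc1`. An ethyl group sits on N8 at one end of the azide, N9 is the bare other end, and N7 stands between them. On the alkyne, C3 carries a methyl group and C6 carries the furan ring. The drawn product has two new bonds, N8-C6 and N9-C3, which close a triazole ring of five atoms.

The step drawn here, read from left to right, is a 1,3-dipolar cycloaddition of an azide to an alkyne.

Before any number, let us hear how a blind forecaster approached it. The forecaster reasoned that the barrier would depend mostly on the substituents. It thought a simple alkyl azide would be a poor partner for an internal alkyne. It expected the methyl group to give no strong electronic bias. It expected the furan ring to help a little at C6 and to cost something next to the ethyl group on N8. The forecaster reasoned that the new triazole ring would gain stabilisation, and that this would drive the energy release.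

Now for the numbers, and first their convention. The setting, unless another is named: electronic energy, ωB97M-V/def2-TZVP//B3LYP-D3(BJ)/def2-SVP, the gas phase, with a barrier measured from the separated molecules.

On that footing the saddle point has a barrier that comes to 20.4 kcal/mol in electronic energy above the separated molecules at ωB97M-V/def2-TZVP//B3LYP-D3(BJ)/def2-SVP in the gas phase. The blind forecast of 27.5 kcal/mol for the barrier in electronic energy above the separated molecules at ωB97M-V/def2-TZVP//B3LYP-D3(BJ)/def2-SVP in the gas phase proved 7.1 kcal/mol too high.

Keep the same saddle point and change the kind of energy. Zero-point energy enters next and leaves a barrier that comes to 21.1 kcal/mol in electronic energy with zero-point energy above the separated molecules at ωB97M-V/def2-TZVP//B3LYP-D3(BJ)/def2-SVP in the gas phase. The enthalpy of activation is the enthalpy difference between the transition state and the starting point, with zero-point and thermal energy added to the electronic energy. Enthalpy brings a barrier that comes to 20.7 kcal/mol in enthalpy above the separated molecules at ωB97M-V/def2-TZVP//B3LYP-D3(BJ)/def2-SVP in the gas phase. The harmonic free energy brings a barrier that comes to 34.0 kcal/mol in free energy (harmonic, 1 atm) above the separated molecules at ωB97M-V/def2-TZVP//B3LYP-D3(BJ)/def2-SVP in the gas phase. Treating the low modes after Grimme gives a barrier that comes to 34.6 kcal/mol in free energy (low modes after Grimme, 1 atm) above the separated molecules at ωB97M-V/def2-TZVP//B3LYP-D3(BJ)/def2-SVP in the gas phase. The change of standard state comes next, and it gives a barrier that comes to 32.1 kcal/mol in free energy (harmonic, 1 M) above the separated molecules at ωB97M-V/def2-TZVP//B3LYP-D3(BJ)/def2-SVP in the gas phase and a barrier that comes to 32.7 kcal/mol in free energy (low modes after Grimme, 1 M) above the separated molecules at ωB97M-V/def2-TZVP//B3LYP-D3(BJ)/def2-SVP in the gas phase.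

All of these count from the separated molecules. The count can also start at the complex of the two partners, and there the saddle point has a barrier that comes to 25.6 kcal/mol in electronic energy above the complex of the two partners at ωB97M-V/def2-TZVP//B3LYP-D3(BJ)/def2-SVP in the gas phase. The free energy with Grimme's low modes has, from that same complex, a barrier that comes to 27.2 kcal/mol in free energy (low modes after Grimme, 1 atm) above the complex of the two partners at ωB97M-V/def2-TZVP//B3LYP-D3(BJ)/def2-SVP in the gas phase. How far apart do the two zeros lie? Counted from the complex of the two partners the barrier in electronic energy at B3LYP-D3(BJ)/def2-SVP in the gas phase is 7.2 kcal/mol higher than counted from the separated molecules. The depth of the complex is no sharp number here: in a double-zeta basis close partners borrow each other's basis functions, and that lowers both the complex and the transition state by a few kcal/mol against the separated molecules.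

Finally, let us see where the step leads. The path has a -67.5 kcal/mol reaction energy in electronic energy between the minima at the two ends of the path at ωB97M-V/def2-TZVP//B3LYP-D3(BJ)/def2-SVP in the gas phase. The path also has a -64.9 kcal/mol reaction energy in electronic energy between the minima at the two ends of the path at B3LYP-D3(BJ)/def2-SVP in the gas phase. The calculation finds a -73.4 kcal/mol reaction energy in electronic energy between the separate, relaxed molecules of the two sides at ωB97M-V/def2-TZVP//B3LYP-D3(BJ)/def2-SVP in the gas phase. The blind forecast of -50.0 kcal/mol for the reaction energy in electronic energy between the separate, relaxed molecules of the two sides at ωB97M-V/def2-TZVP//B3LYP-D3(BJ)/def2-SVP in the gas phase proved 23.4 kcal/mol too high.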